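`C1C[CH:7]([NH2:5])[NH:4][C:2]1=[CH2:8]`

Bonds to be made: C8-H5 forms. Bonds to be broken: N5-H5 breaks, and C7-N4 breaks. I write that down and go on.

I look at the starting structure, `C1C[CH:7]([NH2:5])[NH:4][C:2]1=[CH2:8]`. It is a ring of five atoms. N4 is a ring atom, joined to both C7 and C2. C7 carries the amino group, whose nitrogen is N5 and whose moving hydrogen is H5. C2 carries the methylene end C8, outside the ring.

I follow the atoms round. H5 goes from N5 to C8. C8 becomes a methyl carbon, and C8-C2 drops to a single bond. C2-N4 rises to a double bond. C7-N4 breaks, so the ring opens. C7-N5 rises to a double bond. What remains is an open chain with an imine at each end, `[H]/[N:5]=[CH:7]/CC/[C:2]([CH3:8])=[N:4]/[H]`.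

I count the reacting atoms: H5, N5, C7, N4, C2, C8. At the saddle point these six form a ring.

The saddle point and the minima on both sides were optimised at B3LYP-D3(BJ)/def2-SVP. Each further level is a single point on those structures.

What is open? How high is the barrier at the level of the geometries? What does each other level give for it? What does each give for the reaction energy? By how much does each barrier stand apart from that of the geometries' own level?

I need a convention for the energies: barriers are counted from the minimum at the reactant end of the path; unless something else is named they are given in electronic energy, in the gas phase, at B3LYP-D3(BJ)/def2-SVP.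

Barriers come next. The calculation gives this: keeping the structures of the saddle point and of the minima on both sides as B3LYP-D3(BJ)/def2-SVP gave them, the barrier in electronic energy above the minimum at the reactant end of the path in the gas phase is 45.6 kcal/mol at B3LYP-D3(BJ)/def2-SVP, 47.5 kcal/mol at B3LYP/def2-SVP and 50.2 kcal/mol at ωB97M-V/def2-TZVP.

Now the reaction energies, level by level. For the geometries' own level the calculation gives a reaction energy in electronic energy between the minima at the two ends of the path at B3LYP-D3(BJ)/def2-SVP in the gas phase that comes to 6.1 kcal/mol. With the dispersion term left out it gives a reaction energy in electronic energy between the minima at the two ends of the path at B3LYP/def2-SVP//B3LYP-D3(BJ)/def2-SVP in the gas phase that comes to 5.8 kcal/mol. The third level gives a reaction energy in electronic energy between the minima at the two ends of the path at ωB97M-V/def2-TZVP//B3LYP-D3(BJ)/def2-SVP in the gas phase that comes to 5.5 kcal/mol.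

Now the shifts, in the same order. According to the calculation, at B3LYP-D3(BJ)/def2-SVP, in electronic energy, the D3(BJ) dispersion term lowers the barrier, counted from the minimum at the reactant end of the path, by 1.9 kcal/mol. For the remaining level, set against B3LYP-D3(BJ)/def2-SVP, ωB97M-V/def2-TZVP//B3LYP-D3(BJ)/def2-SVP raises the barrier, counted from the minimum at the reactant end of the path, by 4.6 kcal/mol, both in electronic energy in the gas phase.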